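Here is what we have on the board: `CC(C)(C)c1ccc[c:4]([N+:7]#[C-:5])c1>>CC(C)(C)c1ccc[c:4]([C:5]#[N:7])c1`. Let us start at C4, the ring carbon where the action lies. On the left, C4 carries N7, N7 carries C5, and the chain ends there; a triple bond joins those two atoms, N7 bears a formal plus charge and C5 a formal minus. Each ring neighbour of C4 bears a hydrogen, and the tert-butyl group stands meta to C4, on a ring atom that is in neither list of changing bonds. On the right, C4 carries C5, C5 carries N7, the triple bond is still drawn between the two, and the formal charges are gone. C4-C5 forms and C4-N7 breaks, so we count one new bond and one lost bond, both at C4. The six-membered ring is drawn the same on both sides.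

The step drawn here, read from left to right, is a rearrangement of an isocyanide to a nitrile.

Two questions go up on the board. How high is the saddle point between these two ends? And when we say "the barrier", which number do we mean?

Barriers are counted from the reactant at its lowest located minimum; unless something else is named they are given in electronic energy, in the gas phase, at ωB97M-V/def2-TZVP//B3LYP-D3(BJ)/def2-SVP.

We begin with the bare height. The calculation puts before us a barrier in electronic energy above the reactant at its lowest located minimum at ωB97M-V/def2-TZVP//B3LYP-D3(BJ)/def2-SVP in the gas phase that comes to 37.1 kcal/mol.

Now we let the molecule vibrate at its lowest level. On this rung we find a barrier in electronic energy with zero-point energy above the reactant at its lowest located minimum at ωB97M-V/def2-TZVP//B3LYP-D3(BJ)/def2-SVP in the gas phase that comes to 35.4 kcal/mol.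

The enthalpy of activation is the enthalpy of the saddle point minus the enthalpy of the reactant. For our molecule we write down a barrier in enthalpy above the reactant at its lowest located minimum at ωB97M-V/def2-TZVP//B3LYP-D3(BJ)/def2-SVP in the gas phase that comes to 35.3 kcal/mol.

Next comes free energy. The board gets a barrier in free energy (harmonic, 1 atm) above the reactant at its lowest located minimum at ωB97M-V/def2-TZVP//B3LYP-D3(BJ)/def2-SVP in the gas phase that comes to 35.6 kcal/mol.

What about the treatment of the low modes? Here we note a barrier in free energy (low modes after Grimme, 1 atm) above the reactant at its lowest located minimum at ωB97M-V/def2-TZVP//B3LYP-D3(BJ)/def2-SVP in the gas phase that comes to 35.6 kcal/mol.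

That leaves the standard state, taken with each treatment of the modes in turn. We write a barrier in free energy (harmonic, 1 M) above the reactant at its lowest located minimum at ωB97M-V/def2-TZVP//B3LYP-D3(BJ)/def2-SVP in the gas phase that comes to 35.6 kcal/mol, and beside it a barrier in free energy (low modes after Grimme, 1 M) above the reactant at its lowest located minimum at ωB97M-V/def2-TZVP//B3LYP-D3(BJ)/def2-SVP in the gas phase that comes to 35.6 kcal/mol.

From where do we count? The step has one reactant molecule, so there are no two partners to hold apart. The minimum at the reactant end of the path is a starting point of its own. The path itself gives us a barrier in electronic energy above the minimum at the reactant end of the path at ωB97M-V/def2-TZVP//B3LYP-D3(BJ)/def2-SVP in the gas phase that comes to 37.1 kcal/mol.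

Where does the step lead? The calculation closes the path with a -19.2 kcal/mol reaction energy in electronic energy between the minima at the two ends of the path at B3LYP-D3(BJ)/def2-SVP in the gas phase. Beside it stands a -19.7 kcal/mol reaction energy in electronic energy between the minima at the two ends of the path at ωB97M-V/def2-TZVP//B3LYP-D3(BJ)/def2-SVP in the gas phase.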